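At the reactant end of the path the two partners stand as drawn: `C/[N+:9]([O-:8])=[CH:3]/c1ccc(F)cc1.c1coc([C:7]#[CH:5])c1>>C[N:9]1[O:8][C:7](c2ccco2)=[CH:5][C@H:3]1c1ccc(F)cc1`. Three atoms of the left-hand molecule take part: O8, N9 and C3. N9 bears a methyl group and a formal positive charge, O8 is singly bonded to N9 and bears a formal negative charge, and C3 is doubly bonded to N9 and bears one hydrogen and a fluorinated benzene ring. The right-hand molecule contributes two atoms, C5 and C7, joined by a triple bond; C5 bears a hydrogen and C7 a furan ring.

The step drawn here, read from left to right, is a 1,3-dipolar cycloaddition of a nitrone to an alkyne.

Two bonds form, C3-C5 and O8-C7. The product then holds a ring of five atoms, running from N9 through O8, C7 and C5 to C3 and back to N9. In that ring C3-N9 drops to a single bond, and C5-C7 is drawn double where the reactant has it triple. The formal charges on N9 and O8 are gone from the drawing, and C3 is now a stereocentre bearing its hydrogen and the fluorinated ring. The methyl group, the furan ring and the fluorinated ring are drawn alike on both sides. The energy along the path and the lengths of the two new bonds lie beyond the drawing, and these come from the calculation.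

Unless the sentence names something else, read every energy as electronic energy at B3LYP-D3(BJ)/def2-SVP in the gas phase and every barrier as measured from the complex of the two partners. The bond orders are of Wiberg's kind, in the IAO basis and the charges are IAO charges.

Look at C3 and C5, and at O8 and C7, on the climb: 25% of the way along the stretch of the path in which the bonds change, the electronic energy at B3LYP-D3(BJ)/def2-SVP in the gas phase lies 19.2 kcal/mol above the complex of the two partners; C3-C5 measures 2.31 Å (bond order 0.20), O8-C7 measures 2.32 Å (0.15). Where does the transition state lie on this stretch? The transition state is reached at 39% of the stretch of the path in which the bonds change. The calculation gives the transition state a 21.3 kcal/mol barrier above the complex of the two partners, in electronic energy at B3LYP-D3(BJ)/def2-SVP in the gas phase. Beside it stands a 23.5 kcal/mol barrier above the complex of the two partners, in electronic energy at ωB97M-V/def2-TZVP//B3LYP-D3(BJ)/def2-SVP in the gas phase. How far have the two forming bonds come at that point? At the transition state the two forming bonds stand, on average, at 32% of their change in bond order; under 40% counts as early and over 60% as late, so it is early; the per cent of the stretch measures something else, the place on the way. The path has a single stage.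

On the other side of the transition state, C3-C5 and O8-C7 are once again the pair to look at: 75% of the way along the stretch of the path in which the bonds change, the electronic energy at B3LYP-D3(BJ)/def2-SVP in the gas phase lies 0.2 kcal/mol above the complex of the two partners; C3-C5 measures 1.65 Å (bond order 0.88), O8-C7 measures 1.81 Å (0.68). The point at 75% of that stretch is not the path's end: its energy stands 32.4 kcal/mol above the minimum at the product end of the path. The step as a whole comes out at a -32.2 kcal/mol reaction energy between the minima at the two ends of the path, in electronic energy at B3LYP-D3(BJ)/def2-SVP in the gas phase.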